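`O=[C:5]([NH2:6])[CH:3]1CC1`

Four atoms make the ring I care about: C3, C5, N6 and H6. I start from `O=[C:5]([NH2:6])[CH:3]1CC1`. C5 is the carbonyl carbon. It holds the oxygen, the amide nitrogen N6 and the cyclopropyl carbon C3. H6 sits on N6.

The products are `C1C[CH2:3]1` and `[NH:6]=[C:5]=O`. I read off what has to happen. N6-H6 breaks. C3-H6 forms. C5-C3 breaks. N6-C5 rises to a double bond. The carbon ring of three atoms stays as drawn. The hydrogen leaves the nitrogen and ends on the carbon that the carbonyl group gives up. At the saddle point the reacting atoms close a ring of four atoms.

The saddle point and the minima on both sides were optimised at B3LYP-D3(BJ)/def2-SVP. The other levels are single points on those geometries.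

My questions are these. How high is the barrier? What does a change of level do to it? I settle the convention now: barriers are counted from the minimum at the reactant end of the path; unless something else is named they are given in electronic energy, in the gas phase, at B3LYP-D3(BJ)/def2-SVP.

Shifts come next, and I begin by leaving out the dispersion term. The calculation finds that, in electronic energy in the gas phase, the change from B3LYP-D3(BJ)/def2-SVP to B3LYP/def2-SVP//B3LYP-D3(BJ)/def2-SVP moves the barrier, counted from the minimum at the reactant end of the path, by 0.1 kcal/mol, which counts as about the same.

I note it and turn to the other level. Here, in electronic energy in the gas phase, the change from B3LYP-D3(BJ)/def2-SVP to ωB97M-V/def2-TZVP//B3LYP-D3(BJ)/def2-SVP raises the barrier, counted from the minimum at the reactant end of the path, by 1.9 kcal/mol.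

Now the barriers themselves, in the same order of levels. The geometry's own level gives a barrier of 77.0 kcal/mol in electronic energy above the minimum at the reactant end of the path at B3LYP-D3(BJ)/def2-SVP in the gas phase. The single point that leaves the dispersion term out yields a barrier of 77.0 kcal/mol in electronic energy above the minimum at the reactant end of the path at B3LYP/def2-SVP//B3LYP-D3(BJ)/def2-SVP in the gas phase. The remaining single point comes out as a barrier of 78.8 kcal/mol in electronic energy above the minimum at the reactant end of the path at ωB97M-V/def2-TZVP//B3LYP-D3(BJ)/def2-SVP in the gas phase.

What is left is the energy between the two ends of the path. For the geometry's own level I write down a reaction energy of 16.9 kcal/mol in electronic energy between the minima at the two ends of the path at B3LYP-D3(BJ)/def2-SVP in the gas phase. Next I have a reaction energy of 14.9 kcal/mol in electronic energy between the minima at the two ends of the path at B3LYP/def2-SVP//B3LYP-D3(BJ)/def2-SVP in the gas phase. The third entry is a reaction energy of 16.2 kcal/mol in electronic energy between the minima at the two ends of the path at ωB97M-V/def2-TZVP//B3LYP-D3(BJ)/def2-SVP in the gas phase.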